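What can be read off the structures before anything is computed? The step as drawn is `CC[C:7]#[N+:3][N-:4]C.CC/[CH:6]=[CH:5]/C>>CC[C:7]1=[N:3][N:4](C)[C@H:5](C)[C@H:6]1CC`. On the left, C7 carries an ethyl group and N4 a methyl group, while N3 stands between them with no group of its own. N3 bears the formal plus charge and N4 the formal minus charge. In the alkene, C6 carries an ethyl group and C5 a methyl group, and each of these two carbons also keeps one hydrogen. The step drawn here, read from left to right, is a 1,3-dipolar cycloaddition of a nitrile imine to an alkene.

Which bonds have to change? C7-C6 forms, N4-C5 forms, C7-N3 drops from a triple to a double bond, and C6-C5 drops to a single bond. The drawing therefore joins the ethyl-bearing carbon of one partner to the ethyl-bearing carbon of the other, and the methyl-bearing nitrogen to the methyl-bearing carbon. The product has a ring of five atoms, in the sequence C7, N3, N4, C5, C6, and its drawing carries no formal charges.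

Where was the geometry found? The saddle point and the minima on both sides were optimised at B3LYP-D3(BJ)/def2-SVP, and every other level in this account is a single point on those geometries. At the saddle point, the reacting atoms form a ring of five atoms. For the energies, here the level is B3LYP-D3(BJ)/def2-SVP in the gas phase, energies are told in electronic energy and a barrier is measured from the separated molecules, save where something else is named.

Two questions stay open. What does each change of level do to the barrier, and what number stands at each level?

Take the dispersion term, the one thing that separates the two def2-SVP levels. At B3LYP-D3(BJ)/def2-SVP, in electronic energy, the D3(BJ) dispersion term lowers the barrier, counted from the separated molecules, by 9.0 kcal/mol. What does a single point at B3LYP/6-31G(d) do? Going from B3LYP-D3(BJ)/def2-SVP to B3LYP/6-31G(d)//B3LYP-D3(BJ)/def2-SVP, in electronic energy in the gas phase, raises the barrier, counted from the separated molecules, by 8.3 kcal/mol. And a single point at M06-2X/6-31G(d)? Going from B3LYP-D3(BJ)/def2-SVP to M06-2X/6-31G(d)//B3LYP-D3(BJ)/def2-SVP, in electronic energy in the gas phase, raises the barrier, counted from the separated molecules, by 2.0 kcal/mol.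

How high, then, is the barrier at each of the four levels? The geometry's own level gives a 3.6 kcal/mol barrier at B3LYP-D3(BJ)/def2-SVP in the gas phase, in electronic energy, above the separated molecules. Next in the same order stands a 12.6 kcal/mol barrier at B3LYP/def2-SVP//B3LYP-D3(BJ)/def2-SVP in the gas phase, in electronic energy, above the separated molecules. The third entry is an 11.9 kcal/mol barrier at B3LYP/6-31G(d)//B3LYP-D3(BJ)/def2-SVP in the gas phase, in electronic energy, above the separated molecules. The list closes with a 5.6 kcal/mol barrier at M06-2X/6-31G(d)//B3LYP-D3(BJ)/def2-SVP in the gas phase, in electronic energy, above the separated molecules.

One more quantity has to be checked at the same four levels: what separates the two ends of the step? The geometry's own level gives a -65.6 kcal/mol reaction energy at B3LYP-D3(BJ)/def2-SVP in the gas phase, in electronic energy, between the separate, relaxed molecules of the two sides. Next stands a -56.3 kcal/mol reaction energy at B3LYP/def2-SVP//B3LYP-D3(BJ)/def2-SVP in the gas phase, in electronic energy, between the separate, relaxed molecules of the two sides. The third entry is a -56.5 kcal/mol reaction energy at B3LYP/6-31G(d)//B3LYP-D3(BJ)/def2-SVP in the gas phase, in electronic energy, between the separate, relaxed molecules of the two sides. The list closes with a -74.2 kcal/mol reaction energy at M06-2X/6-31G(d)//B3LYP-D3(BJ)/def2-SVP in the gas phase, in electronic energy, between the separate, relaxed molecules of the two sides.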